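`CC(=O)c1ccc(/[CH:3]=[CH:7]/[CH2:9][S@:8](C)=[O:2])cc1>>CC(=O)c1ccc([C@@H:3]([CH:7]=[CH2:9])[O:2][S:8]C)cc1`

`C[S@:8](=[O:2])[CH2:9]/[CH:7]=[CH:3]/C1CC1>>C[S:8][O:2][C@@H:3](C1CC1)[CH:7]=[CH2:9]`

As drawn, from left to right, either reaction is a [2,3]-sigmatropic rearrangement of an allylic sulfoxide or selenoxide (the Mislow-Evans type).

What stays the same in the 4-acetylphenyl member and the cyclopropyl member is the reacting core. Each starts from an allylic methyl sulfoxide. Its sulfur, S8, carries a methyl group and the oxygen O2, and it is bonded to the methylene carbon C9. C9 is joined to C7, which stands in a trans double bond to C3. The labels mark the same atoms in both drawings.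

In both reactions, C3-O2 forms and C9-S8 breaks. In the same step, C7-C9 rises to a double bond, C3-C7 drops to a single bond and S8-O2 drops to a single bond. At the transition state the reacting atoms form a ring of five atoms.

The one group that is changed sits on C3, directly on an atom that takes up a new bond. In the 4-acetylphenyl member, C3 is bonded to a benzene ring with an acetyl group at the position opposite that link. The acetyl group stands on the ring and on no reacting atom. In the cyclopropyl member, C3 is bonded to one carbon of a three-membered ring.

Each product is an allylic methyl sulfenate. O2 now links S8, still bearing its methyl group, to C3. C3 is a stereocentre as drawn and carries the changed group, one hydrogen and a terminal vinyl group made up of C7 and C9.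

For either member a barrier is the height above the reactant at its lowest located minimum; the geometries come from the gas phase for both media; electronic energy and the level B3LYP-D3(BJ)/def2-SVP hold for every barrier here; which barrier is the lower is said only for gaps over 1.0 kcal/mol.

The barriers in the gas phase are 13.6 kcal/mol for the 4-acetylphenyl member and 12.5 kcal/mol for the cyclopropyl member: the cyclopropyl member has the lower one, by 1.1 kcal/mol.

The 4-acetylphenyl member's barrier stands at 16.1 kcal/mol and the cyclopropyl member's at 15.6 kcal/mol in a conductor-like polarizable continuum model of acetonitrile: 0.5 kcal/mol apart, and so too close to call.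

The 4-acetylphenyl member's barrier moves by +2.5 kcal/mol from the gas phase to the conductor-like model of acetonitrile, the cyclopropyl member's by +3.1 kcal/mol; the gap between the two, counted as the cyclopropyl member's barrier less the 4-acetylphenyl member's, changes from -1.1 kcal/mol to -0.5 kcal/mol, by 0.6 kcal/mol.

Taking the counted pairs of the class together, 156 pairs of 125 reactions, the median size of a barrier's move is 2.8 kcal/mol, that of a gap's move 0.5 kcal/mol; 1.2 kcal/mol or less holds for eight of ten gaps; of the 86 pairs whose gap is called in the gas phase, the order is kept in the conductor-like model of acetonitrile by 73, turned round by none and too close to call for 13; the count holds this pair too.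

If a further pair of this class is in question, the gap in the conductor-like model of acetonitrile is usually found within 1.2 kcal/mol of the gap in the gas phase; against a gap's 0.5 kcal/mol, a barrier's own median move is 2.8 kcal/mol: twice as much or more; the 1.2 kcal/mol comes from the spread of the gaps' moves and holds nothing of the error of the continuum model.

This pair's gap moves by 0.6 kcal/mol, within the 1.2 kcal/mol that eight of ten keep; the pair's order, called in the gas phase, comes too close to call in the conductor-like model of acetonitrile.

How often such an estimate holds was counted on some computed cases of the class; for further cases it may hold less often.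

With the geometries unchanged, a better level, ωB97M-V/def2-TZVP, gives gas-phase barriers of 26.6 kcal/mol for the 4-acetylphenyl member and 26.0 kcal/mol for the cyclopropyl member.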